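On seeing `CO[C@@:8]12[CH:3]=[CH:11][C@@H:4]([CH2:1][CH2:5]1)[C:9](C#N)=[C:6]2C>>CO[c:8]1[cH:3][cH:11][cH:4][c:9](C#N)[c:6]1C.[CH2:1]=[CH2:5]`, the forecaster thought that the bicyclic diene should expel ethylene and leave an arene behind. As drawn, from left to right, this step is a retro-Diels-Alder loss of an alkene from a bicyclooctadiene to an arene.

Reading the drawing: C8 is a bridgehead that carries the methoxy group, and C4 is the other bridgehead, with a hydrogen. C1 and C5 form the two-carbon bridge between them. C9 holds the cyano group and sits next to C4; C6 holds the methyl group and sits next to C8. C8-C5 and C4-C1 are the two bonds that break, and C1-C5 rises to a double bond. C3-C11 and C9-C6 are the double bonds of the bicycle, and both become ring bonds of the arene.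

The forecaster reasoned that the substituents would decide how the two breaking bonds differ. It argued that the oxygen lone pair of the methoxy group could donate into any partial positive or radical character developing at C8 as C8-C5 lengthens. With only a hydrogen on C4, that help should be missing on the other side. The cyano group on C9 was mistakenly thought to spread the developing charge toward C4; as an acceptor, it would instead destabilise positive charge developing at C8. The forecaster expected C8-C5 to be the longer bond at the transition state and C4-C1 to be the shorter one. For the barrier, the forecaster reasoned that the parent fragmentation would need a thermal push. The bridgehead donor, the conjugated acceptor and the arene product should lower that barrier relative to an unsubstituted case. The forecaster judged that the transition state would be central.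

Now the calculation, bond by bond. The two breaking bonds start from C8-C5 at 1.58 Å at the reactant end of the path and C4-C1 at 1.57 Å. The saddle point comes with a single imaginary frequency of 579i cm-1, and of the stretching of the two breaking bonds in the imaginary mode, C8-C5 makes up 34%. On the methoxy side, the optimised saddle point has C8-C5 at 2.17 Å at the transition state. The forecast of 2.40 Å for C8-C5 is 0.23 Å longer than the calculated value. On the other bridgehead the calculation finds C4-C1 at 2.01 Å. The forecast of 2.20 Å for C4-C1 is 0.19 Å longer than the calculated value.

By bond order is meant the Wiberg bond order in the IAO basis, by charge the IAO charge, at B3LYP-D3(BJ)/def2-SVP. The saddle point has C8-C5 with a bond order of 0.41 at the transition state and C4-C1 with a bond order of 0.52. The bond order of C4-C1 at the transition state, 0.52, is larger than that of C8-C5, 0.41. The leaving bridge has C1-C5 with a bond order of 1.41 at the transition state. Around the ring the structure has C8-C3 with a bond order of 1.18, C8-C6 with a bond order of 1.14 and C11-C4 with a bond order of 1.20. The same ring also holds C4-C9 with a bond order of 1.13, C3-C11 with a bond order of 1.66 and C9-C6 with a bond order of 1.54. Along the path the bonds change in one stage.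

How far along is the saddle point overall? C8-C5 stands at 56% of its change in bond order at the transition state, and C4-C1 stands at 45% of its change in bond order. On average the two breaking bonds stand at 51% of their change in bond order. The blind forecast that the transition state would be central holds: the transition state is central.

On to the energy: unless something else is named, barriers are counted from the minimum at the reactant end of the path and given in electronic energy, in the gas phase, at ωB97M-V/def2-TZVP//B3LYP-D3(BJ)/def2-SVP. The step comes out with a reaction energy of -1.8 kcal/mol between the minima at the two ends of the path, in electronic energy at ωB97M-V/def2-TZVP//B3LYP-D3(BJ)/def2-SVP in the gas phase. Does a continuum medium move the barrier? The barrier, counted from the reactant at its lowest located minimum, moves by 0.1 kcal/mol on the way from the gas phase into the SMD (solvation model based on density) continuum model of acetonitrile, at B3LYP-D3(BJ)/def2-SVP, in electronic energy: the two values count as about the same. The barrier, counted from the reactant at its lowest located minimum, moves by 0.3 kcal/mol on the way from the gas phase into the SMD (solvation model based on density) continuum model of toluene, at B3LYP-D3(BJ)/def2-SVP, in electronic energy: the two values count as about the same. Last comes the climb itself. With the saddle point and the minima on both sides kept as optimised at B3LYP-D3(BJ)/def2-SVP, the barrier in electronic energy above the minimum at the reactant end of the path in the gas phase comes to 26.8 kcal/mol at B3LYP-D3(BJ)/def2-SVP, 32.5 kcal/mol at M06-2X/6-31G(d), 32.3 kcal/mol at PBE0-D3(BJ)/def2-SVP, 33.3 kcal/mol at ωB97X-D/def2-TZVP and 33.7 kcal/mol at ωB97M-V/def2-TZVP. The blind forecast of 35.0 kcal/mol for the barrier in electronic energy above the minimum at the reactant end of the path at ωB97M-V/def2-TZVP//B3LYP-D3(BJ)/def2-SVP in the gas phase lies 1.3 kcal/mol over the calculated value and counts as a hit.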